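What exactly is the barrier of this step, when one saddle point can carry several numbers?

Start with the drawing: `Clc1cccc([N:6]=[N+:9]=[N-:7])c1.C/[CH:8]=[CH:2]\[N+](=O)[O-]>>C[C@@H:8]1[N:7]=[N:9][N:6](c2cccc(Cl)c2)[C@@H:2]1[N+](=O)[O-]`. On the left, N6 of the azide carries the benzene ring with its chlorine, N9 is the central nitrogen and N7 is the terminal one. In the alkene, C2 carries the nitro group and C8 carries the methyl group. On the right, the new bonds N6-C2 and N7-C8 stand in the product, so two bonds form and a ring of five atoms closes. C2-C8 drops to a single bond, and so does N6-N9. The step drawn here, read from left to right, is a 1,3-dipolar cycloaddition of an azide to an alkene.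

Your question now has a clear shape. How high is the saddle point, in which kind of energy, and counted from where? Let us fix the setting: the setting, unless another is named: electronic energy, ωB97M-V/def2-TZVP//B3LYP-D3(BJ)/def2-SVP, the gas phase, with a barrier measured from the separated molecules. The step then carries a barrier of 18.6 kcal/mol at ωB97M-V/def2-TZVP//B3LYP-D3(BJ)/def2-SVP in the gas phase, in electronic energy, above the separated molecules.

Now walk through the kinds of energy, one at a time. With zero-point energy included, the step has a barrier of 19.8 kcal/mol at ωB97M-V/def2-TZVP//B3LYP-D3(BJ)/def2-SVP in the gas phase, in electronic energy with zero-point energy, above the separated molecules. Enthalpy comes next, with a barrier of 19.2 kcal/mol at ωB97M-V/def2-TZVP//B3LYP-D3(BJ)/def2-SVP in the gas phase, in enthalpy, above the separated molecules. Free energy is the next kind, and there the calculation gives a barrier of 33.8 kcal/mol at ωB97M-V/def2-TZVP//B3LYP-D3(BJ)/def2-SVP in the gas phase, in free energy (harmonic, 1 atm), above the separated molecules. Treating the low modes differently leads to a barrier of 34.3 kcal/mol at ωB97M-V/def2-TZVP//B3LYP-D3(BJ)/def2-SVP in the gas phase, in free energy (low modes after Grimme, 1 atm), above the separated molecules.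

The standard state is the last thing to vary. The standard state of a free energy for dissolved molecules is the fixed concentration to which each species is referred. On that footing the harmonic treatment yields a barrier of 31.9 kcal/mol at ωB97M-V/def2-TZVP//B3LYP-D3(BJ)/def2-SVP in the gas phase, in free energy (harmonic, 1 M), above the separated molecules. The treatment of the low modes yields a barrier of 32.4 kcal/mol at ωB97M-V/def2-TZVP//B3LYP-D3(BJ)/def2-SVP in the gas phase, in free energy (low modes after Grimme, 1 M), above the separated molecules.

Each barrier so far starts from the separated molecules. The two partners also form a complex, and that minimum at the reactant end of the path is a second place to start. From that complex the step carries a barrier of 23.9 kcal/mol at ωB97M-V/def2-TZVP//B3LYP-D3(BJ)/def2-SVP in the gas phase, in electronic energy, above the complex of the two partners. How far apart do the two zeros lie? Counted from the complex of the two partners the barrier in electronic energy at B3LYP-D3(BJ)/def2-SVP in the gas phase is 7.6 kcal/mol higher than counted from the separated molecules. Keep basis-set superposition in mind: with a double-zeta basis, partners that sit close use each other's basis functions, so the complex and the saddle point both come out a few kcal/mol too low relative to the separated molecules.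

Where does the step lead? The path has a reaction energy of -22.1 kcal/mol at B3LYP-D3(BJ)/def2-SVP in the gas phase, in electronic energy, between the minima at the two ends of the path. The step has a reaction energy of -28.6 kcal/mol at ωB97M-V/def2-TZVP//B3LYP-D3(BJ)/def2-SVP in the gas phase, in electronic energy, between the minima at the two ends of the path.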